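Bonds to make and break in `FC(F)(F)OC[C@:4]1([F:6])[N:1]=[N:5]1>>FC(F)(F)OC[C:4][F:6].[N:1]#[N:5]`: C4-N1 breaks, C4-N5 breaks, and nothing new forms between atoms that were apart.

As drawn, from left to right, this step is a loss of dinitrogen from a diazirine to a carbene.

Left side first: one molecule, `[F:6][C:4]1(COC(F)(F)F)[N:1]=[N:5]1`. Its three-membered ring is built from C4, N1 and N5, with N1-N5 drawn as a double bond. C4 is the one ring carbon, and the two ring bonds at it are the pair that break. Outside the ring, C4 bears a fluorine, F6, and a methylene group whose oxygen carries a trifluoromethyl group.

Right side: two molecules. One is `[N:1]#[N:5]`, dinitrogen, made of N1 and N5 alone. N1-N5 rises to a triple bond here. Each nitrogen is bonded to C4 and to the other nitrogen on the left, and to the other nitrogen alone on the right.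

The other molecule is `[F:6][C:4]COC(F)(F)F`, the carbene, and C4 is its carbene carbon. Note to self on counting: C4 has four neighbours on the left and two on the right. The ring exists on the left alone; neither product contains one. No atom on either side is drawn with a formal charge.

Energies, geometries and harmonic frequencies alike come from B3LYP-D3(BJ)/def2-SVP, gas phase; the class is one in which one molecule becomes two; both reaction energies are taken between the separate, relaxed molecules of the two sides, the reactant side's energy being taken off the product side's. This step's reaction energy: 12.1 kcal/mol in electronic energy, 8.0 kcal/mol with zero-point energy; the correction is -4.1 kcal/mol. Every vibration keeps some energy even at absolute zero, its zero-point energy; where one molecule splits, some of its vibrations turn into translation and rotation of the two parts, which takes from the product side's zero-point energy. Over 8,144 computed steps of every class in which one molecule becomes two (up to 24 non-hydrogen atoms), the median correction is -3.8 kcal/mol, four in five from -5.0 kcal/mol to -2.4 kcal/mol; so a step of no known class is estimated by its electronic reaction energy less 3.8 kcal/mol, with 1.4 kcal/mol as the margin. In this class by itself 107 steps are counted: a median correction of -4.1 kcal/mol, with four in five from -4.4 kcal/mol to -3.2 kcal/mol; this step lies inside that range. The class's rule gives a further step's reaction energy with zero-point energy as its electronic reaction energy less 4.1 kcal/mol, give or take 0.9 kcal/mol, that range's farthest reach from its median; neither margin says how accurate a reaction energy is at this level: each measures the spread of the correction. Worked on this step, the rule by the count of molecules gives 8.3 kcal/mol; computed: 8.0 kcal/mol; 0.3 kcal/mol apart, inside the count's margin of 1.4 kcal/mol. The class's rule on this step: 12.1 kcal/mol less 4.1 kcal/mol gives 8.0 kcal/mol, which is the computed value to the tenth; the nearer estimate is the class's. B3LYP-D3(BJ)/def2-SVP puts this step's electronic reaction energy too high: on the same geometries ωB97M-V/def2-TZVP gives +5.8 kcal/mol.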